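At the reactant end of the path the step is drawn as `COC(=O)C[N+:4](=[CH2:3])[O-:9].O=[N+]([O-])[CH:7]=[CH2:1]>>COC(=O)C[N:4]1[CH2:3][CH2:1][C@@H:7]([N+](=O)[O-])[O:9]1`. On the left stand two molecules. In the nitrone, N4 carries a formal positive charge and has three neighbours: O9, which carries a formal negative charge; the methylene carbon C3, joined to N4 by a double bond; and a methylene carbon that leads on to the ester group. In the alkene, C7 bears the nitro group and is joined by a double bond to the methylene carbon C1.

On the right stands one molecule with a ring of five atoms: N4, C3, C1, C7 and O9. The nitro group stays on C7, and the side chain with the ester group stays on N4. Two bonds form, C3-C1 and O9-C7. C3-N4 drops to a single bond, and so does C1-C7.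

As drawn, from left to right, this step is a 1,3-dipolar cycloaddition of a nitrone to an alkene.

Two conventions apply from here on: energies are given in electronic energy at B3LYP-D3(BJ)/def2-SVP in the gas phase and a barrier is counted from the complex of the two partners, unless something else is named, and bond orders are Wiberg bond orders in the IAO basis. The atoms to look at on the path are C3 and C1, and then O9 and C7. At 26% of the stretch of the path in which the bonds change, the electronic energy at B3LYP-D3(BJ)/def2-SVP in the gas phase is 7.3 kcal/mol above the complex of the two partners, with C3-C1 at 2.22 Å (bond order 0.28), O9-C7 at 2.34 Å (0.18).

Where on the path does the transition state lie? The transition state lies at 38% of the stretch of the path in which the bonds change.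

How high does the energy stand at that saddle point? The calculation finds a barrier that comes to 8.6 kcal/mol in electronic energy above the complex of the two partners at B3LYP-D3(BJ)/def2-SVP in the gas phase. Beside it stands a barrier that comes to 12.7 kcal/mol in electronic energy above the complex of the two partners at ωB97M-V/def2-TZVP//B3LYP-D3(BJ)/def2-SVP in the gas phase.

How far have the two forming bonds come there, on average? Early or late is judged here by the bond orders: on average the two forming bonds have come 35% of their way at the transition state (early under 40%, late over 60%), which makes it early; the place on the way, in per cent of the stretch, is a second measure.

Which of C3-C1 and O9-C7 has come further at the saddle point? At the transition state, C3-C1 is further along than O9-C7.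

Do these two bonds change together along the whole path, or one after the other? Along the path O9-C7 lags behind C3-C1. The path has a single stage.

At which place on the stretch is each of the two half changed? C3-C1 is half changed at 40% of the stretch of the path in which the bonds change, and O9-C7 is half changed at 63% of that stretch.

Then to C3-C1 and O9-C7 once more. At 74% of the stretch of the path in which the bonds change, the electronic energy at B3LYP-D3(BJ)/def2-SVP in the gas phase is 5.3 kcal/mol below the complex of the two partners, with C3-C1 at 1.59 Å (bond order 0.91), O9-C7 at 1.86 Å (0.66). The path goes on beyond the point at 74% of that stretch: the energy there is still 22.8 kcal/mol above the minimum at the product end of the path. The calculation puts the two ends of the path at a reaction energy that comes to -28.1 kcal/mol in electronic energy between the minima at the two ends of the path at B3LYP-D3(BJ)/def2-SVP in the gas phase.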